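`Fc1cc(F)c2c(c1)[C:6](=[O:3])[C@@H](c1ccccc1)CO2.[MnH:5]<-1<-2(<-[NH:7](CC[P:8]2(C(C)C)C(C)C)CC[P:1]1(C(C)C)C(C)C)(<-[C-]#[O+])<-[C-]#[O+]`

Both sides of the step keep one organic skeleton, a six-membered ring with one ring oxygen, fused to a difluorobenzene ring and bearing a phenyl group, and both sides keep the pincer and carbon monoxide ligands on Mn5. The step is drawn here: `Fc1cc(F)c2c(c1)[C:6](=[O:3])[C@@H](c1ccccc1)CO2.[MnH:5]<-1<-2(<-[NH:7](CC[P:8]2(C(C)C)C(C)C)CC[P:1]1(C(C)C)C(C)C)(<-[C-]#[O+])<-[C-]#[O+]>>[Mn+:5]<-1<-2(<-[NH:7](CC[P:8]2(C(C)C)C(C)C)CC[P:1]1(C(C)C)C(C)C)(<-[C-]#[O+])<-[C-]#[O+].Fc1cc(F)c2c(c1)[C@@H:6]([O-:3])[C@@H](c1ccccc1)CO2`. A neural network potential named OrbMol v2 gave coordinates and energies. At the start Mn5 holds two carbon monoxide ligands and an amine pincer with two diisopropylphosphino arms. The pincer nitrogen N7 carries H7, Mn5 carries H5, and C6-O3 is the ketone group of the ring. As the drawing has it, C6-H5 forms, and Mn5-H5 breaks. As drawn, the step is a hydride transfer from manganese to a carbonyl carbon, which gives an ion pair. The drawing leaves several matters open. Do the partners begin as one unit? How far has H5 travelled between Mn5 and C6 at the top? Does H5 part from Mn5 entirely at the finish? Where does H7 end up, and does O3 gain a partner? What does the step cost?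

The walk begins at the outset. At the start the two drawn molecules lie together as a single complex. All three points were computed with paired spins, as a singlet. No bond lengths are given for the start and the end, as too few were checked. The walk then reaches the top, where the moving atom stands between its two partners. At the top C6-H5 stands at 1.64 Å, and Mn5-H5 is 1.76 Å at the top. The angle Mn5-H5-C6 measures 144° at the top. At the top O3···H7 measures 1.86 Å, while N7-H7 is 1.03 Å at the top. O3-C6 is 1.25 Å at the top. The pincer remains attached to the metal through all three donor atoms. At the top Mn5-N7 measures 2.13 Å, at the top Mn5-P1 stands at 2.33 Å. Mn5-P8 is 2.31 Å at the top.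

The drawn finish has C6 carrying O3, the former H5 and two ring carbons, with a negative charge on O3 and a positive charge on Mn5. At the end H7 is still on N7 and holds O3, and the two ions lie together as a pair. Though it is not drawn, at the end H5 is still held by Mn5 as well.

The energies complete the walk. OrbMol v2 approximates ωB97M-V/def2-TZVPD; a small network trained at that level on like steps corrected the electronic energies. Zero-point energy is not part of the electronic energies, while a hydrogen moves in this step. The measure is gas-phase electronic energy, from the starting minimum. The path from the outset requires a climb of 10.4 kcal/mol to the saddle point. The start is one located arrangement of the partners, in one conformer, which need not be the lowest. Counted from the start, the final form is 5.4 kcal/mol higher, which leaves 5.0 kcal/mol for the reverse step.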